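Question: which bonds must be made and broken in `CC[CH:1](CC)[S:5][S@:7](C)=[O:8]>>CC[C:1](CC)=[S:5].C[S:7][OH:8]`, and what does the calculation give for the barrier of this step?

As drawn, from left to right, this step is a syn elimination of a thiosulfinate over five centres, giving a thiocarbonyl compound and a sulfenic acid.

H1-O8 has to be made, while H1-C1 and S5-S7 have to be broken. In the thiosulfinate, C1 carries two ethyl groups, H1 and S5, and S7, a drawn stereocentre, carries a methyl group, S5 and O8. H1 passes from C1 to O8. C1-S5 rises to a double bond in the thiocarbonyl compound, where S5 is a terminal atom. S7-O8 drops to a single bond, and in the sulfenic acid S7 has two neighbours, the methyl carbon and O8, with no stereocentre drawn. At the saddle point, C1, S5, S7, O8 and H1 form a ring of five atoms.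

Nothing was optimised in a solvent model: the gas-phase geometries are kept, and the energy in such a model is computed on them as they are; every barrier is taken from the reactant at its lowest located minimum; the barriers told here are electronic energies, all at B3LYP-D3(BJ)/def2-SVP. This step's barrier is 18.4 kcal/mol in a conductor-like polarizable continuum model of acetonitrile and 17.9 kcal/mol in the SMD (solvation model based on density) continuum model of acetonitrile: the change of model shifts the barrier by -0.5 kcal/mol. With 89 steps of this class counted, a median shift of -0.5 kcal/mol is found, and a span of -0.7 kcal/mol to -0.3 kcal/mol for eight of ten; this step belongs to those counted and lies within that span. Should a further step of the class come up, to get the barrier in the SMD model of acetonitrile, take 0.5 kcal/mol off the one in the conductor-like model of acetonitrile; the margin on that is 0.2 kcal/mol, the span's greatest distance from the median; what the margin covers is the shift's spread among the counted steps, not a model's error. Put to this step, the rule gives 18.4 kcal/mol less 0.5 kcal/mol, or 17.9 kcal/mol: to the tenth the barrier computed in the SMD model of acetonitrile; had nothing been taken off, 0.5 kcal/mol would lie between the two. A basis as small as def2-SVP describes oxidised sulfur poorly. On the same geometries the more reliable ωB97M-V/def2-TZVP puts this step's gas-phase barrier 11.3 kcal/mol higher than B3LYP-D3(BJ)/def2-SVP does.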